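`CC(C)[C:5]1([N+:1](C)(C)[O-:8])CC[CH2:9]1`

The bonds at stake are H9-O8, which has to form, and H9-C9 and C5-N1, which have to break, in the reaction `CC(C)[C:5]1([N+:1](C)(C)[O-:8])CC[CH2:9]1>>CC(C)[C:5]1=[CH:9]CC1.C[N:1](C)[OH:8]`. C5 is a member of a four-membered ring and bears an isopropyl group as well as N1. N1 bears two methyl groups and O8, with a formal positive charge on N1 and a formal negative charge on O8. C9 is the ring neighbour of C5 and holds H9, and the other two ring atoms are methylene groups whose bonds stay as drawn. O8 and H9 thus start in one molecule, linked through the chain O8, N1, C5, C9. On the product side, C9-C5 rises to a double bond. The four-membered ring remains in `CC(C)[C:5]1=[CH:9]CC1`, and the former H9 is bound to O8 in `CN(C)O`. As drawn, from left to right, this step is a Cope elimination.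

H9 has to pass from C9 to O8, and N1 has to part from C5, so one molecule becomes two. For all that comes now, the level is B3LYP-D3(BJ)/def2-SVP in the gas phase, the energies are given in electronic energy and a barrier is counted from the minimum at the reactant end of the path, unless something else is named. Throughout, by bond order is meant the Wiberg bond order in the IAO basis. The atoms to watch along the path are H9, between C9 and O8, and N1 on C5. The point at 3% of the stretch of the path in which the bonds change has an electronic energy at B3LYP-D3(BJ)/def2-SVP in the gas phase of 8.1 kcal/mol above the minimum at the reactant end of the path, with 1.93 Å for H9-O8 (bond order 0.05), 1.10 Å for H9-C9 (0.88), 1.72 Å for C5-N1 (0.75).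

Where does the transition state lie? The transition state lies at 56% of the stretch of the path in which the bonds change. What do the bonds at H9 and at N1 look like at that place? The point at 56% of the stretch of the path in which the bonds change has an electronic energy at B3LYP-D3(BJ)/def2-SVP in the gas phase of 17.8 kcal/mol above the minimum at the reactant end of the path, with 1.31 Å for H9-O8 (bond order 0.37), 1.29 Å for H9-C9 (0.52), 2.25 Å for C5-N1 (0.33). How high does the transition state stand? The climb comes to a barrier of 17.8 kcal/mol above the minimum at the reactant end of the path, in electronic energy at B3LYP-D3(BJ)/def2-SVP in the gas phase, and beside it the calculation places a barrier of 27.7 kcal/mol above the minimum at the reactant end of the path, in electronic energy at ωB97M-V/def2-TZVP//B3LYP-D3(BJ)/def2-SVP in the gas phase.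

Do the two bonds at H9 change together or one after the other? Along the path H9-C9 and H9-O8 change together. How do these two stand against each other at the transition state? At the transition state, H9-C9 and H9-O8 are about equally far along. And how does C5-N1 stand against H9-C9 there? At the transition state, C5-N1 is further along than H9-C9. By what point has each bond made half of its change? H9-O8 has made half of its change by 57% of the stretch of the path in which the bonds change; H9-C9 has made half of its change by 57% of that stretch; C5-N1 has made half of its change by 48% of that stretch. How far have the bond changes come on average at the transition state? Judged by how far the bond changes have come at the transition state, 50% on average (under 40% early, over 60% late), the transition state is central; the per cent of the stretch says where it lies on the way, which is another measure. Along the path the bonds change in one stage.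

The atoms to look at further along are again H9, now beside O8, and N1. The point at 97% of the stretch of the path in which the bonds change has an electronic energy at B3LYP-D3(BJ)/def2-SVP in the gas phase of 3.5 kcal/mol above the minimum at the reactant end of the path, with 0.99 Å for H9-O8 (bond order 0.79), 1.89 Å for H9-C9 (0.07), 2.58 Å for C5-N1 (0.06). At 97% of that stretch the path is not yet at its end: the energy there lies 7.2 kcal/mol above the minimum at the product end of the path. The step has a reaction energy that comes to -3.7 kcal/mol between the minima at the two ends of the path, in electronic energy at B3LYP-D3(BJ)/def2-SVP in the gas phase.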